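The question is which bonds change in this step, how high its barrier is, and what to allow for on a next step of its class. On the left of `C[CH2:3][C@@H:4](CC=O)[N+:6](C)(C)[O-:5]>>C/[CH:3]=[CH:4]\CC=O.C[N:6](C)[OH:5]`, C4 carries the nitrogen N6, and N6 carries two methyl groups and the oxygen O5; C3, next to C4, carries a methyl group and two hydrogens, one of them H3. The step drawn here, read from left to right, is a Cope elimination. N6 bears a formal positive charge and O5 a formal negative charge, and the reactant `C[CH2:3][C@@H:4](CC=O)[N+:6](C)(C)[O-:5]` is neutral overall. C4 is a stereocentre, and its remaining carbon substituent is a methylene group joined to an aldehyde group. H3 passes from C3 to O5: H3-C3 breaks and H3-O5 forms. C4-N6 breaks as well, which parts the nitrogen from the carbon chain. C3-C4 rises to a double bond, drawn cis in the alkene `C/[CH:3]=[CH:4]\CC=O`, with C3 bearing the methyl group and C4 the methylene group. The second product, `C[N:6](C)[OH:5]`, is a hydroxylamine: N6 now bears two methyl groups and the hydroxyl oxygen O5, and neither atom has a formal charge. Electronic energies in the gas phase, barriers from the reactant at its lowest located minimum; both levels on geometries from B3LYP-D3(BJ)/def2-SVP. +0.9 kcal/mol: by so much this step's barrier moves from B3LYP/def2-SVP, 17.2 kcal/mol, to B3LYP-D3(BJ)/def2-SVP, 18.1 kcal/mol. Eight of ten of the 81 steps of its class computed alike show a move between -0.2 kcal/mol and +1.6 kcal/mol, with a median of +0.7 kcal/mol: this step lies inside that span. The class moves by +0.7 kcal/mol in the median, by less than its allowance; on a single step the median may help or not; for a next step of this class computed alike, add the class's median to its barrier at B3LYP/def2-SVP and allow 0.9 kcal/mol either way for the barrier at B3LYP-D3(BJ)/def2-SVP: among the steps counted the allowance covered eight of ten or more. Taken as it is, this step's barrier at B3LYP/def2-SVP misses the one at B3LYP-D3(BJ)/def2-SVP by 0.9 kcal/mol; the median puts the sum at 17.9 kcal/mol, a distance of 0.2 kcal/mol: within the allowance. None of the 81 steps counted is this step. On the same geometries the more reliable ωB97M-V/def2-TZVP gives this step a barrier of 27.8 kcal/mol.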